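The question is which bonds change in the step `C[S:3][O:5][C:8]1([C:7]#[C:1]C(F)(F)F)CCCC1>>C[S@:3](=[O:5])[C:1](C(F)(F)F)=[C:7]=[C:8]1CCCC1`, what its transition state looks like and how high its barrier is.

The forecaster reasoned that the quaternary propargylic carbon C8 should hold its oxygen by an already weakened bond. The step drawn here, read from left to right, is a [2,3]-sigmatropic rearrangement of a propargylic sulfenate to an allenyl sulfoxide.

Reading the left side, the methyl group is on S3, S3 is bound to O5 and O5 is bound to C8. C8 is a member of a five-membered carbon ring and also bears C7. C7 is joined by a triple bond to C1, and C1 carries the trifluoromethyl group. On the right side, S3 keeps its methyl group and its oxygen, O5 is drawn with a double bond to sulfur, and S3 is now bound directly to C1. C1 still bears the trifluoromethyl group, C1, C7 and C8 make up the allene, and C8 stays in the five-membered ring. C7 carries no substituent on either side and stands in the middle of the three-carbon unit. Sulfur thus travels from one end of that unit to the other: it is attached through O5 at the C8 end on the left and directly at the C1 end on the right. One bond forms, C1-S3, and one breaks, C8-O5. C1-C7 drops from a triple to a double bond, C7-C8 rises to a double bond and O5-S3 rises to a double bond.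

The forecaster thought that positive character developing at C8 should be well stabilized during the migration. It reasoned that the trifluoromethyl group on C1 would pull electron density out of the alkyne and make C1 a good point for nucleophilic sulfur to add. The forecaster concluded that help from both ends should ease the barrier of the step. It argued that the strong sulfur-oxygen double bond should make the step clearly exergonic. It expected the two bond changes to happen together but to different extents. It pictured a central saddle with the carbon-oxygen bond stretched beyond a bonding distance and the carbon-sulfur bond still long.

The calculation locates a saddle point with a single imaginary frequency of 333i cm-1, and the path runs in one stage. Within the motion of that mode, of the stretching of the two forming and breaking bonds in the imaginary mode, C8-O5 makes up 85%. In the optimised structure the reacting atoms form a ring of five atoms.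

The forming bond comes out with C1-S3 measuring 2.28 Å at the transition state, set against C1-S3 measuring 1.87 Å at the product end of the path. The blind forecast of 2.45 Å for C1-S3 at the transition state was 0.17 Å too long.

The breaking bond starts from C8-O5 measuring 1.44 Å at the reactant end of the path and stands with C8-O5 measuring 1.77 Å at the transition state. The forecast of 2.00 Å for C8-O5 was 0.23 Å too long.

To say how far the bonds have come, charges are IAO charges and bond orders are Wiberg bond orders in the IAO basis, at B3LYP-D3(BJ)/def2-SVP. The saddle point carries a C1-S3 bond order of 0.38 at the transition state and a C8-O5 bond order of 0.55. Along the carbon chain and at sulfur it has a C7-C8 bond order of 1.26, an O5-S3 bond order of 1.06 and a C1-C7 bond order of 2.32. In terms of progress, C1-S3 has covered 50% of the way to its product bond order, and C8-O5 has covered 40% of the way to its product bond order. The two forming and breaking bonds have made 45% of their change in bond order on average, with a synchronicity of 0.89 at the transition state. On where the saddle lies between the two ends of the path, the blind forecast that the transition state would be central holds: the transition state is central.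

At the sulfur atom the two structures differ: the calculation has a charge of 0.32 e on S3 at the reactant end of the path and a charge of 0.67 e on S3 at the transition state. The oxygen atom shows a charge of -0.51 e on O5 at the reactant end of the path and a charge of -0.64 e on O5 at the transition state.

Now the energetics. What follows is free energy (low modes after Grimme, 1 atm) at ωB97M-V/def2-TZVP on geometries from B3LYP-D3(BJ)/def2-SVP in the gas phase, with each barrier counted from the minimum at the reactant end of the path, wherever nothing else is named. The step as a whole has a reaction energy of -5.8 kcal/mol in free energy (low modes after Grimme, 1 atm) between the minima at the two ends of the path at ωB97M-V/def2-TZVP//B3LYP-D3(BJ)/def2-SVP in the gas phase. The barrier, counted from the reactant at its lowest located minimum, moves by 0.9 kcal/mol on the way from the gas phase into the SMD (solvation model based on density) continuum model of acetonitrile, at B3LYP-D3(BJ)/def2-SVP, in electronic energy: the two values count as about the same. Level after level on the same structures (the saddle point and the minima on both sides, from B3LYP-D3(BJ)/def2-SVP), the barrier in free energy (low modes after Grimme, 1 atm) above the minimum at the reactant end of the path in the gas phase reads 16.9 kcal/mol at B3LYP-D3(BJ)/def2-SVP, 12.4 kcal/mol at B3LYP-D3(BJ)/def2-TZVP, 20.2 kcal/mol at M06-2X/6-311+G(d,p), 21.6 kcal/mol at ωB97X-D/def2-SVP and 17.0 kcal/mol at ωB97M-V/def2-TZVP. The blind forecast of 21.0 kcal/mol for the barrier in free energy (low modes after Grimme, 1 atm) above the minimum at the reactant end of the path at ωB97M-V/def2-TZVP//B3LYP-D3(BJ)/def2-SVP in the gas phase was 4.0 kcal/mol too high.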